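Which bonds have to be made, and which give way, when the two molecules of `C[N-:1][N+:6]#[C:4]c1ccc([N+](=O)[O-])cc1.FC(F)(F)[C:5]#[N:8]>>C[n:1]1[n:6][c:4](-c2ccc([N+](=O)[O-])cc2)[n:8][c:5]1C(F)(F)F` combine?

Two bonds have to be made, C4-N8 and N1-C5, and what gives way are the triple bonds C4-N6 and N8-C5, each of which stands as a ring bond on the right. As drawn, from left to right, this step is a 1,3-dipolar cycloaddition of a nitrile imine to a cyano group. Take the nitrile imine on the left. It is a chain of three atoms, N1, N6 and C4, with N1 and C4 at its two ends. N1 carries a methyl group and a formal negative charge. N6 carries a formal positive charge, and it is joined to N1 by a single bond and to C4 by the triple bond. C4 bears a phenyl ring, and that ring has a nitro group para to the point of attachment. The partner is trifluoroacetonitrile, a small molecule in which C5 bears a trifluoromethyl group and is joined to N8 by the triple bond. The two ends of the chain meet the two ends of the cyano group: N1 meets C5, and C4 meets N8.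

The right side holds one molecule, built on a five-membered ring of three nitrogens and two carbons. The ring runs N1, N6, C4, N8, C5 and back to N1. N1 has three neighbours there, and N1 and N6 are neutral in the ring.

Electronic energies in the gas phase are used throughout; one set of geometries, optimised at B3LYP-D3(BJ)/def2-SVP, serves both levels; a reaction energy is the difference between the separate, relaxed molecules of the two sides. The reaction energy of this step is -88.9 kcal/mol at B3LYP/def2-SVP, -95.1 kcal/mol at B3LYP-D3(BJ)/def2-SVP; the shift is -6.2 kcal/mol. For this class (76 counted steps), the median shift is -6.4 kcal/mol, with eight of ten between -7.6 kcal/mol and -4.6 kcal/mol; this step, not one of those counted, lies inside that span. For a further step of this class, the estimate of the reaction energy at B3LYP-D3(BJ)/def2-SVP is the value at B3LYP/def2-SVP less 6.4 kcal/mol; 1.8 kcal/mol is the margin (how far that span reaches from its median); the margin tells how well the one level can stand in for the other in this class, not how accurate either is. For this step the rule yields -88.9 kcal/mol less 6.4 kcal/mol, that is -95.3 kcal/mol; the calculation at B3LYP-D3(BJ)/def2-SVP has -95.1 kcal/mol; the difference, 0.2 kcal/mol, is inside the margin; the rule aside, 6.2 kcal/mol separates the value at B3LYP/def2-SVP from the value at B3LYP-D3(BJ)/def2-SVP.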